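The step as drawn is `CN(C)[CH2:7][CH2:3][Se@@:6](C)=[O:8]>>CN(C)[CH:7]=[CH2:3].C[Se:6][OH:8]`. As drawn, from left to right, this step is a selenoxide syn elimination. The reactant is a two-carbon chain with a substituent at each end. C7 carries the dimethylamino nitrogen and two hydrogens, one of them H7. C3 is the methylene joined to C7 and to Se6. Se6 carries a methyl group and the oxide oxygen O8, and it is a stereocentre as drawn. Along the drawn chain, C7, C3 and Se6 separate H7 from O8. Two bonds break: H7-C7, as H7 passes to O8, and C3-Se6. One bond forms, H7-O8. C7-C3 rises to a double bond, and the selenium-oxygen bond is drawn single on the right. The products are the enamine `[CH2:3]=[CH:7]N(C)C`, with nitrogen on C7, and the selenenic acid `C[Se:6][OH:8]`, in which O8 bears the former H7. One level serves throughout, B3LYP-D3(BJ)/def2-SVP, and the energies are electronic; each barrier stands above the reactant at its lowest located minimum; nothing was optimised in a solvent model: the gas-phase geometries are kept, and the energy in such a model is computed on them as they are. In the gas phase this step's barrier is 22.6 kcal/mol; in a conductor-like polarizable continuum model of acetonitrile it is 24.3 kcal/mol, a shift of +1.7 kcal/mol with the change of medium. Among the steps counted for the class, 134 in all, this change of medium moves the barrier by +2.1 kcal/mol in the median; +0.8 kcal/mol to +3.0 kcal/mol covers eight of ten steps; this step belongs to those counted and lies within that span. If a further step of this class is in question, the estimate of the barrier in the conductor-like model of acetonitrile is the value in the gas phase plus 2.1 kcal/mol, in most cases within 1.3 kcal/mol, the span's greatest distance from the median; the margin speaks of the shift alone and leaves open whether the continuum model is right; more than half of the median shift is margin here (1.3 kcal/mol of 2.1 kcal/mol): the direction carries to a further step, the size much less so. With this step's own numbers the rule reads 22.6 kcal/mol plus 2.1 kcal/mol, or 24.7 kcal/mol, and the calculation in the conductor-like model of acetonitrile has 24.3 kcal/mol, and that leaves 0.4 kcal/mol, inside the margin; the barrier in the gas phase, left as it is, lies 1.7 kcal/mol from the value computed in the conductor-like model of acetonitrile.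

How often such an estimate holds was counted on some computed cases of the class; for further cases it may hold less often.

This step's gas-phase barrier is better taken from ωB97M-V/def2-TZVP, which on the same geometries gives 30.8 kcal/mol.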